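Look at which groups sit on the reacting atoms in `CC(C)C(C)C[C:5](=O)[NH:6][CH3:8]>>CC(C)C(C)C[CH:5]=O.[NH:6]=[CH2:8]`. The steps classed with this one are steps that start from one molecule, taken from two public data sets and computed anew; they share one pattern of bonds with it: a carbon-hydrogen bond forms, a carbon-hydrogen bond breaks, a carbon-nitrogen bond breaks and a carbon-nitrogen single bond becomes a double bond. The class takes in which changing bonds share an atom and leaves out all else in a structure; in size the members go up to 10 non-hydrogen atoms. Start with the reactant, and you will see a secondary amide. What does C5 carry? It is the carbonyl carbon, bonded to its oxygen, to N6 and to a methylene group of the chain. That methylene group is bonded in turn to a carbon bearing a methyl group and an isopropyl group. What does N6 carry? It has one hydrogen and two carbon neighbours, C5 and C8. C8 is the carbon of a methyl group, and H8 is one of its three hydrogens. Now, which bonds change? You can find four of them in the drawing. N6-C5 breaks. C8-H8 breaks, and C5-H8 forms. C8-N6 rises to a double bond. Which atoms make up the ring? At the saddle point, C5, N6, C8 and H8 form a ring of four atoms. And what do you have on the product side? Two molecules. One is an aldehyde, in which C5 now bears the former H8 in place of N6. The other is methanimine, with N6 doubly bonded to C8, and C8 now bears two hydrogens. One level throughout, B3LYP-D3(BJ)/def2-SVP, gas phase, geometries and harmonic frequencies included; in this class one molecule passes through the saddle point; each barrier is taken from the minimum at the reactant end of the path. Vibrations keep half a quantum each even at absolute zero: the zero-point energy; its change on the way to the saddle point goes into the barrier. For this step the calculation gives 91.9 kcal/mol in electronic energy and 87.7 kcal/mol with zero-point energy: its correction is -4.2 kcal/mol. Four in five of 83 counted steps of the class show a correction from -5.1 kcal/mol to -3.6 kcal/mol, median -4.1 kcal/mol; this step's correction lies inside that range. To estimate a further step of this class, take 4.1 kcal/mol off its electronic barrier and expect to be within 1.0 kcal/mol, as for at least four in five counted steps. Applied here the rule yields 87.8 kcal/mol, the calculation 87.7 kcal/mol; that leaves 0.1 kcal/mol, which is inside the margin.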